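`c1(cc2c([nH]c(n2)-c2ccc(OC[CH2:4][C@@H:2]3[N:5]([CH2:7][CH2:3][CH2:1][CH2:6]3)C(C)=O)cc2)cc1)C(=O)N`

A: Start and end share every bond here. The acetyl group stays on N5, the stereocentre at C2 keeps its configuration, and the side chain stays on C2, running from C4 through a further methylene to an ether oxygen, then a benzene ring, then a benzimidazole that carries a primary amide.

`c1(cc2c([nH]c(n2)-c2ccc(OC[CH2:4][C@@H:2]3[N:5]([CH2:7][CH2:3][CH2:1][CH2:6]3)C(C)=O)cc2)cc1)C(=O)N`

B: What moves, then?

A: The ring atoms C7-C3-C1-C6-C2-N5 carry the motion, and the long chain beyond C4 simply rides along. The motion is a piperidine ring passing out of its chair.

B: Who supplied the numbers?

A: Energies and coordinates were obtained with OrbMol v2, which is a neural network potential.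

B: A forecaster saw the drawing and the motion alone.

A: The forecaster took N5 as almost flat, its lone pair shared with the acetyl carbonyl, and reasoned that this held the acetyl group in the ring's mean plane, where anything equatorial on C2 would run into the acetyl oxygen or methyl. It therefore judged the starting form already the favoured one, and it feared losing that advantage unless the twist kept C4 pseudo-axial, away from the amide plane. The flat nitrogen, it argued, had already paid part of the torsional cost of flattening, and torsion about C2-N5 and C7-N5 was softer than in a saturated carbocycle, so it put the barrier a little below that of plain cyclohexane. It pictured the transition state as a half-chair-like form with the eclipsing gathered around C1, C3 and C6. It placed the twist-boat below the usual carbocyclic gap, as the amide flattening relieved some strain and a twist accommodated a flat nitrogen well. Flagpole-type contact of the pseudo-axial chain and residual amide strain, it reasoned, kept that gap from closing further. The distant benzimidazole and aryl ether it dismissed, apart from small gas-phase dispersion contacts of the flexible chain with the ring.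

B: Which form does the path leave, and where does it arrive?

A: The chair is the one in which C4 on C2 is axial. Whether this chair is the lower of the two was not computed. The two minima are a chair and a twist-boat.

B: How do the ring and N5 look along the path?

A: In the chair the total of the bond angles around N5 is about 360°, at the saddle point 360°, in the twist-boat about 355°. The total pucker of the ring is 0.55 Å in the chair, 0.54 Å in the transition structure and 0.71 Å in the twist-boat.

B: What stands behind the energies?

A: The potential was trained to match ωB97M-V with def2-TZVPD.

B: What does the step cost?

A: Barriers count from the starting form, as gas-phase electronic energy. The path climbs over a 9.0 kcal/mol barrier. The path began from one initial conformer.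

B: And the far side of the saddle?

A: The end lies 5.5 kcal/mol above the start. The same saddle gives a return barrier of 3.5 kcal/mol.

B: Where does the forecast stand against these numbers?

A: For the barrier the forecast stood at 9.8 kcal/mol, 0.8 kcal/mol too high. On end minus start the forecaster gave 4.0 kcal/mol, which is 1.5 kcal/mol too low.

B: What comes after the twist-boat?

A: The other chair lies beyond this step and was not computed.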